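`C[C:8]1=[C:1](C)[C@H:3](c2ccco2)[C:6]1=O`

A: Take the four-membered ring as drawn. C8 and C1 each carry a methyl group and are joined by the ring double bond. C3, next to C1, bears one hydrogen and a furyl group, and C6, between C3 and C8, is the carbonyl carbon.

B: And the step itself?

A: Left to right it runs `C[C:8]1=[C:1](C)[C@H:3](c2ccco2)[C:6]1=O>>C[C:8](/[C:1](C)=[CH:3]\c1ccco1)=[C:6]=O`. As drawn, from left to right, this step is an electrocyclic ring opening of a cyclobutenone to a vinylketene.

B: Which bonds change, reading the two sides?

A: C6-C3 breaks. C6-C8 rises to a double bond, C1-C3 rises to a double bond, and C8-C1 drops to a single bond. The methyl groups stay on C8 and C1, and the furyl group stays on C3.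

B: Where were the structures found?

A: The saddle point and the minima on both sides were optimised at B3LYP-D3(BJ)/def2-SVP. The other two levels, ωB97X-D/def2-SVP and ωB97X-D/6-311+G(d,p), are single points on those structures.

B: Then two questions are open. What does going from the geometry's own level to each of the others do to the barrier? And how high is the barrier at each?

A: The convention comes first: the level is B3LYP-D3(BJ)/def2-SVP in the gas phase and the energies are given in electronic energy, unless something else is named; a barrier is counted from the minimum at the reactant end of the path. Take the single point with the same basis set to begin with: going from B3LYP-D3(BJ)/def2-SVP to ωB97X-D/def2-SVP//B3LYP-D3(BJ)/def2-SVP, in electronic energy in the gas phase, raises the barrier, counted from the minimum at the reactant end of the path, by 6.4 kcal/mol.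

B: And with the other basis set?

A: Going from B3LYP-D3(BJ)/def2-SVP to ωB97X-D/6-311+G(d,p)//B3LYP-D3(BJ)/def2-SVP, in electronic energy in the gas phase, raises the barrier, counted from the minimum at the reactant end of the path, by 5.5 kcal/mol.

B: Now the barriers themselves, in that order, with the geometry's own level at the head.

A: The saddle point starts us with a barrier in electronic energy above the minimum at the reactant end of the path at B3LYP-D3(BJ)/def2-SVP in the gas phase that comes to 26.7 kcal/mol. The single point with the same basis set yields a barrier in electronic energy above the minimum at the reactant end of the path at ωB97X-D/def2-SVP//B3LYP-D3(BJ)/def2-SVP in the gas phase that comes to 33.2 kcal/mol. The single point with the other basis set yields a barrier in electronic energy above the minimum at the reactant end of the path at ωB97X-D/6-311+G(d,p)//B3LYP-D3(BJ)/def2-SVP in the gas phase that comes to 32.2 kcal/mol.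

B: What about the two ends of the path, the vinylketene against the cyclobutenone?

A: The step as drawn carries a 1.9 kcal/mol reaction energy in electronic energy between the minima at the two ends of the path at B3LYP-D3(BJ)/def2-SVP in the gas phase. With the same basis set, the single points yield an 8.3 kcal/mol reaction energy in electronic energy between the minima at the two ends of the path at ωB97X-D/def2-SVP//B3LYP-D3(BJ)/def2-SVP in the gas phase. With the other basis set, they yield a 7.6 kcal/mol reaction energy in electronic energy between the minima at the two ends of the path at ωB97X-D/6-311+G(d,p)//B3LYP-D3(BJ)/def2-SVP in the gas phase.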